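Notes to self on this one. The reactant `C[C:1]1=[C:9](C2CCCC2)[CH2:3][S:2](=O)(=O)[CH2:7]1` has a five-membered ring. Going round it: C1, C9, C3, S2, C7. C1 carries a methyl group, C9 carries a cyclopentyl group, and these two carbons share the ring double bond. C3 and C7 are methylene carbons, one on each side of S2, and S2 carries two oxygens. Both C3-S2 and C7-S2 must break, C3-C9 and C1-C7 rise to double bonds, and C9-C1 drops to a single bond. What remains is the diene `C=C(C)C(=C)C1CCCC1`, beside `O=S=O`.

As drawn, from left to right, this step is a cheletropic loss of sulfur dioxide from a 3-sulfolene to a diene.

Before any numbers, the reasoning from the drawing. The forecaster argued that the incipient conjugation would pay back the breaking of two carbon-sulfur bonds only in part. The alkyl groups on C1 and C9 should help a little by donating into the developing diene. The forecaster judged that the cyclopentyl group would resist the coplanarity that best stabilizes the transition state. For the products, the forecaster assumed that electronic energy would leave out the entropy gain and that the step should be uphill. It reasoned that two bonds to sulfur would be traded for one extra pi bond and the conjugation of a diene. It expected the diene to be twisted by its adjacent methyl and cyclopentyl groups, so that it should gain less conjugation energy than an unsubstituted diene would.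

Now the energies: what follows is electronic energy at ωB97M-V/def2-TZVP on geometries from B3LYP-D3(BJ)/def2-SVP in the gas phase wherever nothing else is named, with each barrier counted from the reactant at its lowest located minimum. The calculation finds a barrier in electronic energy above the reactant at its lowest located minimum at ωB97M-V/def2-TZVP//B3LYP-D3(BJ)/def2-SVP in the gas phase that comes to 36.1 kcal/mol. The blind forecast of 33.0 kcal/mol for the barrier in electronic energy above the reactant at its lowest located minimum at ωB97M-V/def2-TZVP//B3LYP-D3(BJ)/def2-SVP in the gas phase was 3.1 kcal/mol too low.

The other side of the step comes out with a reaction energy of 20.8 kcal/mol in electronic energy between the separate, relaxed molecules of the two sides at ωB97M-V/def2-TZVP//B3LYP-D3(BJ)/def2-SVP in the gas phase. The blind forecast of 18.0 kcal/mol for the reaction energy in electronic energy between the separate, relaxed molecules of the two sides at ωB97M-V/def2-TZVP//B3LYP-D3(BJ)/def2-SVP in the gas phase was 2.8 kcal/mol too low.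

The count can also begin where the path itself begins, and there the saddle point stands at a barrier in electronic energy above the minimum at the reactant end of the path at ωB97M-V/def2-TZVP//B3LYP-D3(BJ)/def2-SVP in the gas phase that comes to 36.0 kcal/mol.

Next question: what does the same set of structures give under other methods? Keeping the structures of the saddle point and of the minima on both sides as B3LYP-D3(BJ)/def2-SVP gave them, the barrier in electronic energy above the reactant at its lowest located minimum in the gas phase is 21.1 kcal/mol at B3LYP-D3(BJ)/def2-SVP, 29.9 kcal/mol at M06-2X/6-311+G(d,p), 31.5 kcal/mol at ωB97X-D/6-311+G(d,p), 30.4 kcal/mol at ωB97X-D/def2-SVP and 36.1 kcal/mol at ωB97M-V/def2-TZVP. Step by step, going from B3LYP-D3(BJ)/def2-SVP to M06-2X/6-311+G(d,p)//B3LYP-D3(BJ)/def2-SVP, in electronic energy in the gas phase, raises the barrier, counted from the reactant at its lowest located minimum, by 8.8 kcal/mol. The second comparison: going from B3LYP-D3(BJ)/def2-SVP to ωB97X-D/6-311+G(d,p)//B3LYP-D3(BJ)/def2-SVP, in electronic energy in the gas phase, raises the barrier, counted from the reactant at its lowest located minimum, by 10.4 kcal/mol. And the third: going from B3LYP-D3(BJ)/def2-SVP to ωB97X-D/def2-SVP//B3LYP-D3(BJ)/def2-SVP, in electronic energy in the gas phase, raises the barrier, counted from the reactant at its lowest located minimum, by 9.3 kcal/mol.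

Last, the continuum media, one at a time. Going from the gas phase to a conductor-like polarizable continuum model of acetonitrile at B3LYP-D3(BJ)/def2-SVP, in electronic energy, raises the barrier, counted from the reactant at its lowest located minimum, by 1.6 kcal/mol. Next, going from the gas phase to the SMD (solvation model based on density) continuum model of acetonitrile at B3LYP-D3(BJ)/def2-SVP, in electronic energy, raises the barrier, counted from the reactant at its lowest located minimum, by 1.8 kcal/mol. Then, going from the gas phase to a conductor-like polarizable continuum model of toluene at B3LYP-D3(BJ)/def2-SVP, in electronic energy, moves the barrier, counted from the reactant at its lowest located minimum, by 1.0 kcal/mol, which counts as about the same. Finally, going from the gas phase to the SMD (solvation model based on density) continuum model of toluene at B3LYP-D3(BJ)/def2-SVP, in electronic energy, raises the barrier, counted from the reactant at its lowest located minimum, by 1.2 kcal/mol.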